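The question is how far along its path the saddle point of this step lies, how that goes with the reaction energy, and where this step stands among its like.

In the reaction as drawn, `COC(=O)[c:1]1c(=O)o[cH:5][cH:3][cH:9]1.COC[CH:6]=[CH2:8]>>COC[C@@H:6]1[C@@:1]2(C(=O)OC)C(=O)O[C@H:5]([CH:3]=[CH:9]2)[CH2:8]1`, the reacting atoms of the pyrone `COC(=O)[c:1]1[cH:9][cH:3][cH:5]oc1=O` are C1 and C5, and they carry different things. C1 bears the methyl ester group and no hydrogen, and its ring neighbours are C9 and the ring carbonyl carbon, so two carbonyl groups sit directly on C1. C5 bears one hydrogen and is bonded to the ring oxygen and to C3. C3 and C9 each bear one hydrogen and no other group. The pyrone is a six-membered ring of five carbons and one oxygen. In the alkene `[CH2:8]=[CH:6]COC`, C6 bears one hydrogen and a methoxymethyl group, whose methylene carbon is joined to the ether oxygen. C8 is the terminal methylene end, with two hydrogens and no other group.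

As drawn, from left to right, this step is a Diels-Alder reaction of a 2-pyrone with an alkene.

The labels give the pairing of the atoms. C1-C6 forms and C5-C8 forms, so two new bonds join the partners: the ester-bearing carbon of the pyrone goes to the substituted alkene carbon, and the oxygen-bound carbon goes to the methylene end. In the same step C6-C8 drops to a single bond, C1-C9 drops to a single bond, C3-C5 drops to a single bond, and C9-C3 rises to a double bond.

The product `COC[C@H:6]1[CH2:8][C@H:5]2[CH:3]=[CH:9][C@:1]1(C(=O)OC)C(=O)O2` is a bicycle with C1 and C5 as its bridgeheads. Three bridges of two atoms each link them: C9 and C3 with their double bond, C6 and C8, and the ring carbonyl carbon with the ring oxygen. C1 now has four carbon neighbours: the ester carbon, the ring carbonyl carbon, C9 and C6. C5 has the ring oxygen, C3, C8 and its hydrogen. C6 retains its methoxymethyl group and its hydrogen, and C8 is now a ring methylene bonded to C5.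

How far a bond has come means the share that it has made of its change in Wiberg bond order between the path's two ends; energies are electronic, at B3LYP-D3(BJ)/def2-SVP, in the gas phase, counted from the complex of the two partners. This step's barrier is 20.5 kcal/mol and its reaction energy -19.5 kcal/mol. The saddle point has C1-C6 at 2.40 Å (bond order 0.29) and C5-C8 at 2.05 Å (bond order 0.46). At the saddle point the two forming bonds have come 39% of their way on the mean; its class, 181 steps computed alike, has a median of 40%, with eight of ten from 37% to 43%: this step lies inside that span. Halved at the median of their reaction energies, -14.4 kcal/mol, these steps show a median of 40% at the saddle points of the more downhill half and of 41% in the other half: within a point of each other: in this class the two halves do not part; this step is of the more downhill half. Beside two other classes computed alike, from the most downhill on, each with its median reaction energy and the median of how far the bonds have come at its saddle points: a 1,3-dipolar cycloaddition of a nitrile imine to an alkene, 292 steps: -56.1 kcal/mol, 23%; this step's class, 181 steps: -14.4 kcal/mol, 40%; a [1,5]-sigmatropic shift of a silyl group around a cyclopentadiene ring, 218 steps: +1.8 kcal/mol, 51%. On a next step of this step's class allow for 3 points to either side of the class's median: eight of ten or more of its steps lie within that. B3LYP-D3(BJ)/def2-SVP puts this step's reaction energy too high: on the same geometries ωB97M-V/def2-TZVP gives -26.6 kcal/mol. At ωB97M-V/def2-TZVP the median reaction energy for this step's class would be about -21 kcal/mol in place of -14.4 kcal/mol.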